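`Cc1cc[cH:8][c:7](-[c:6]2[n:4]n(CC(=O)Nc3cccc(F)c3)[cH:10][c:5]2-[c:11]2[cH:1]cnc3ccc[cH:9][c:12]32)n1`

You asked what it takes to spin the quinoline in this molecule, and the answer starts with its rings: a central pyrazole holds a quinoline through the bond C5-C11 and a methylpyridine through the bond C6-C7, while one pyrazole nitrogen carries a chain that runs through an amide to a fluorophenyl ring.

`Cc1cc[cH:8][c:7](-[c:6]2[n:4]n(CC(=O)Nc3cccc(F)c3)[cH:10][c:5]2-[c:11]2[cH:1]cnc3ccc[cH:9][c:12]32)n1`

The moving part is C5-C11. The step is a rotation about the bond between two aromatic rings, through the plane. Take a moment to place the atoms around it. The methylpyridine meets C6 through C7, a carbon flanked by the pyridine nitrogen and C8, and the methyl group sits on the other carbon beside that nitrogen. H9 sits on the benzene half of the quinoline, on the carbon bonded to C12. Around C5-C11, C10 bears a hydrogen, C6 bears an aryl ring, C1 bears a hydrogen and C12 belongs to a fused ring. At the top of the barrier C6 faces C1 and C10 faces C12. Behind both energies and geometries stands OrbMol v2 (a neural network potential).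

The forecaster studied the drawing and judged this passage the kinder of the pair, because the opposite one would drive the pyridine ring into the peri hydrogen H9. Two contacts still had to develop together, H10 against H9 and C7 against H1, but the outward splay of the exterior bonds on the pyrazole seemed to relieve both, leaving the hydrogen contact only a limited cost. The pyridine ring could turn face-on to dodge H1, the forecaster reasoned, at the price of its conjugation with the pyrazole, and bending at C5 and C11 would absorb the rest. Conjugation gained across C5-C11 in the flat form seemed to repay little, and the amide chain looked like a remote spectator. All of this pointed to a moderate barrier. At the start, H9 and the neighbouring pyridine ring seemed likely to hold the rings strongly twisted, though short of perpendicular, as some conjugation survived.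

Now for the calculation. Counting starts at the starting form, in gas-phase electronic energy. The path climbs a 9.8 kcal/mol barrier. The barrier is that of one initial conformer. For the barrier the forecast was 10.5 kcal/mol, 0.7 kcal/mol too high. Counted from the start, the final form is 1.0 kcal/mol higher, which leaves a barrier of 8.8 kcal/mol for the way back. The potential mimics ωB97M-V with def2-TZVPD.

Turn next to the shape of the path. The angle between the two ring planes goes from about 75° in the starting form to 0° at the top of the barrier and to about 55° in the final form. The forecast of 65° for the twist at the start was about 10° too narrow. At the top of the barrier the dihedral angle C6-C5-C11-C12 comes to 180°. Now look at the bond itself and the angle beside it. C5-C11 stands at 1.48 Å at the top of the barrier, against 1.48 Å in the starting form and 1.47 Å in the final form. The angle C6-C5-C11 moves from 130° in the starting form to 127° at the top of the barrier and to 128° in the final form. Last come the contacts, and what the neighbouring ring does meanwhile. On the edge where C6 faces C1, the closest contact at the top of the barrier is C7···H1 at 2.25 Å. A turn about C7-C6 comes with the motion. Where C10 passes C12, H10···H9 closes to 1.74 Å at the top of the barrier. The passage with C6 facing C12 was not computed.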